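The reaction `Brc1ccc([CH2:8]/[CH:4]=[CH:10]\[CH:2]=[CH:9]/[CH:11]=[CH2:3])cc1>>Brc1ccc(/[CH:8]=[CH:4]/[CH:10]=[CH:2]\[CH:9]=[CH:11]/[CH3:3])cc1` has one bond to make, H8-C3, and one to break, H8-C8. The step drawn here, read from left to right, is a [1,7]-sigmatropic hydrogen shift.

The reactant is an open chain of seven carbon atoms, C8, C4, C10, C2, C9, C11 and C3 in that order, with a para-bromophenyl group on C8. C8 is a methylene carbon: it bears the aryl ring, C4 and two hydrogens, one of which is H8. C3 is the other end of the chain, a methylene end joined to C11 by a double bond. The three double bonds of the reactant are C4-C10, C2-C9 and C11-C3, and they alternate with the single bonds C10-C2 and C9-C11. C4-C10 and C2-C9 are drawn cis, while C11-C3 is terminal and has no configuration to assign. Each of the five chain atoms C4, C10, C2, C9 and C11 bears one hydrogen and no other substituent. The bromine stands para to C8 on the ring, and no bond of the ring changes.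

H8 leaves C8 and ends on C3. C8-C4 rises to a double bond, as do C10-C2 and C9-C11, whereas C4-C10, C2-C9 and C11-C3 each drop to a single bond. In the product, C3 is a methyl carbon bearing the former H8, and C8 bears one hydrogen and the aryl ring. The new double bond C8-C4 is drawn trans, and the new double bonds C10-C2 and C9-C11 are drawn cis.

Gas phase, electronic energies, barriers from the reactant at its lowest located minimum; the geometries come from B3LYP-D3(BJ)/def2-SVP. At B3LYP-D3(BJ)/def2-SVP this step's barrier is 18.1 kcal/mol, at ωB97M-V/def2-TZVP 25.0 kcal/mol: a move by +6.9 kcal/mol. The 151 steps of its class computed alike show +6.5 kcal/mol in the median for that change, eight of ten between +5.7 kcal/mol and +7.3 kcal/mol: this step lies inside that span. A next step of this class computed alike: its barrier at B3LYP-D3(BJ)/def2-SVP plus the class's median, give or take 0.8 kcal/mol, is what to expect at ωB97M-V/def2-TZVP: it held in eight of ten or more of these steps. Held against this step: the sum, 24.6 kcal/mol, lies 0.4 kcal/mol from the barrier at ωB97M-V/def2-TZVP, 25.0 kcal/mol: inside the allowance.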